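How high is the barrier of this step in each of two kinds of calculation, and what do I allow for on a next step of its kind?

Let us begin with the drawing and with the groups at the atoms that react: `C[C:3](=[O:2])[C:5](c1ccccn1)=[C:9]=[O:1].FC(F)(F)[CH:8]=[O:7]>>C[C:3]1=[C:5](c2ccccn2)[C:9](=[O:1])[O:7][C@H:8](C(F)(F)F)[O:2]1`.

As drawn, from left to right, this step is a [4+2] cycloaddition of an alpha-oxoketene with a carbonyl compound to a 1,3-dioxin-4-one.

In the left-hand molecule, C9 is the ketene carbon, with a double bond to O1 and a double bond to C5. C5 bears two groups beside C9. One is a pyridine ring, attached through the ring carbon next to the ring nitrogen. The other is an acetyl group, whose carbonyl carbon is C3, with O2 as its oxygen and a methyl group as its third neighbour. Read along the chain, the four atoms O2, C3, C5 and C9 are linked by a double, a single and a double bond. The partner is trifluoroacetaldehyde. Its carbonyl carbon C8 bears a hydrogen and a trifluoromethyl group, and its oxygen is O7.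

Now follow the labels. Two bonds form: O2-C8 joins the acetyl oxygen to the aldehyde carbon, and C9-O7 joins the ketene carbon to the aldehyde oxygen. No bond breaks as drawn. Three double bonds change instead: C8-O7 drops to a single bond, O2-C3 drops to a single bond, and C5-C9 drops to a single bond. C3-C5 rises to a double bond.

The product holds a new six-membered ring of O2, C3, C5, C9, O7 and C8. The ring double bond carries the methyl group on C3 and the pyridine ring on C5, C9 is a ring carbonyl carbon bearing O1, and C8 stands between the two ring oxygens as a stereocentre with its hydrogen and trifluoromethyl group.

Gas phase, electronic energies, barriers from the complex of the two partners; the geometries come from B3LYP-D3(BJ)/def2-SVP. Counted from the separated molecules this step's barrier at B3LYP-D3(BJ)/def2-SVP is 1.4 kcal/mol: the two first bind to a complex 4.3 kcal/mol below them, and it is from that complex that the climb to the saddle point starts; so the barriers here count from it. The depth of the complex is no sharp number here: in a double-zeta basis close partners borrow each other's basis functions, and that lowers both the complex and the transition state by a few kcal/mol against the separated molecules. This step's barrier is 5.7 kcal/mol at B3LYP-D3(BJ)/def2-SVP and 7.5 kcal/mol at B3LYP-D3(BJ)/def2-TZVP: it moves by +1.8 kcal/mol. Of its class 248 steps are computed alike: for them that move has a median of +1.7 kcal/mol, and eight of ten lie between +0.8 kcal/mol and +2.4 kcal/mol: this step lies inside that span. Add the class's median to a barrier at B3LYP-D3(BJ)/def2-SVP: in eight of ten or more of these steps the sum lay within 0.9 kcal/mol of the barrier at B3LYP-D3(BJ)/def2-TZVP; on a next step of the class allow for as much. On this step itself 5.7 kcal/mol with the median added gives 7.4 kcal/mol, 0.1 kcal/mol from the 7.5 kcal/mol at B3LYP-D3(BJ)/def2-TZVP: within that allowance; with nothing added the two barriers lie 1.8 kcal/mol apart; this step is itself among the 248 steps counted.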